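What could the forecaster see, and what could it not? It had the drawing of the step: `COc1ccc([C:8]2=[CH:6][CH2:3][C:5](=O)[O:9][C@@H:1]2C)cc1>>COc1ccc(/[C:8]([CH:6]=[CH2:3])=[CH:1]/C)cc1.O=[C:5]=[O:9]`. It was told which bonds change, and it knew the level and the medium. It saw no number of the calculation, neither an energy nor a distance.

As drawn, from left to right, this step is a retro-hetero-Diels-Alder loss of carbon dioxide from a 3,6-dihydro-2-pyranone to a diene.

Read the drawing as it stands. The reactant holds a six-membered ring. In it, C8 bears the methoxyphenyl group and is doubly bonded to C6, C1 bears a methyl group and is joined to O9, C3 is a methylene between C6 and C5, and C5 carries the carbonyl oxygen besides O9. The bonds C3-C5 and C1-O9 break, C5 and O9 depart as carbon dioxide, `O=C=O`, and the chain of C3, C6, C8 and C1 remains as the diene `C=C/C(=C\C)c1ccc(OC)cc1`. The drawing stops there. How high the saddle point lies, how long the two bonds are at it, and what the transition state looks like all have to be found.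

The forecaster reasoned that losing a very stable molecule and conjugating the diene with the aryl ring would supply a decent driving force. It argued that breaking two sigma bonds in one motion would still have a price. It thought that the aryl and methyl groups would lower that price. The forecaster concluded with one figure for the barrier. It pictured a transition state midway between ring and fragments. The forecaster expected both breaking bonds to be well extended there. It expected C1-O9 to be the shorter of the two. The forecaster reasoned that stretching C1-O9 would place positive charge on C1, and mistakenly thought that the aryl ring could share it; such a charge spreads to C6, not into a ring on C8, the middle carbon of the allyl unit. On the forecaster's view, C3-C5 should have no such push, since it links a plain methylene to the carbonyl carbon.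

Before any height can mean anything, its terms need fixing: unless something else is named, an energy here is an electronic energy at B3LYP-D3(BJ)/def2-TZVP on geometries from B3LYP-D3(BJ)/def2-SVP in the gas phase, and a barrier is counted from the reactant at its lowest located minimum. Is there a saddle point to speak of? The optimised structure has a single imaginary frequency of 547i cm-1. How high does it lie? The calculation gives a barrier of 42.2 kcal/mol in electronic energy above the reactant at its lowest located minimum at B3LYP-D3(BJ)/def2-TZVP//B3LYP-D3(BJ)/def2-SVP in the gas phase. The blind forecast of 34.0 kcal/mol for the barrier in electronic energy above the reactant at its lowest located minimum at B3LYP-D3(BJ)/def2-TZVP//B3LYP-D3(BJ)/def2-SVP in the gas phase came out 8.2 kcal/mol too low. Between the two ends of the step stands a reaction energy in electronic energy between the separate, relaxed molecules of the two sides at B3LYP-D3(BJ)/def2-TZVP//B3LYP-D3(BJ)/def2-SVP in the gas phase that comes to -0.1 kcal/mol.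

Where do the atoms sit at the saddle point? Two distances must be known, each at both ends of the climb. Take C3-C5: the path runs from a C3-C5 distance of 1.52 Å at the reactant end of the path to a C3-C5 distance of 1.80 Å at the transition state. The forecast of 2.25 Å for C3-C5 came out 0.45 Å too long. For C1-O9 the same two points of the path give a C1-O9 distance of 1.44 Å at the reactant end of the path and a C1-O9 distance of 2.23 Å at the transition state. The forecast of 2.10 Å for C1-O9 came out 0.13 Å too short, which counts as a hit. The guess that C1-O9 would be the shorter of the two breaking bonds did not hold.

Distances leave open how the electrons are shared, and the next measure needs a definition: by bond order is meant the Wiberg bond order in the IAO basis, by charge the IAO charge, at B3LYP-D3(BJ)/def2-SVP. The drawing rewrites other bonds as well: C3-C6, C8-C1 and O9-C5 each rise to a double bond, and C6-C8 drops to a single bond. What do these look like at the saddle point? Along the carbon chain the transition state has a bond order of 1.31 for C3-C6 at the transition state, a bond order of 1.40 for C8-C1 and a bond order of 1.41 for C6-C8. On the carbon dioxide side stands a bond order of 1.53 for O9-C5.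

Which bond carries the motion across the saddle point? Of the stretching of the two breaking bonds in the imaginary mode, C3-C5 makes up 65%.

What of the two breaking bonds themselves? C1-O9 is further along than C3-C5 at the transition state, because the bond order of C1-O9 at the transition state, 0.24, is smaller than that of C3-C5, 0.59. C3-C5 has covered 39% of the way to its product bond order at the transition state, and C1-O9 has covered 73% of the way to its product bond order. Along the path C1-O9 changes before C3-C5, and the path runs in one stage. The two breaking bonds have made 56% of their change in bond order on average at the transition state. The blind forecast that the transition state would be central holds: the saddle point is central. B3LYP-D3(BJ)/def2-TZVP puts this step's barrier too low: on the same geometries ωB97M-V/def2-TZVP gives 51.0 kcal/mol. ωB97M-V/def2-TZVP also gives this step a reaction energy of +5.8 kcal/mol, though there it is not clearly the better level. Whether the step is uphill or downhill therefore depends on the level.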